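`CCC[N+:4](=[CH2:6])[C-:8](C(C)=O)[C:7](C)=[O:9]`

The bond to be made is C6-O9 in the reaction `CCC[N+:4](=[CH2:6])[C-:8](C(C)=O)[C:7](C)=[O:9]>>CCC[N:4]1[CH2:6][O:9][C:7](C)=[C:8]1C(C)=O`. As drawn, from left to right, this step is a ring closure of an acyl azomethine ylide to a 4-oxazoline. In the ylide, N4 carries a formal positive charge, a propyl group and a double bond to the methylene carbon C6. Its third neighbour, C8, carries a formal negative charge and two acetyl groups. One of these is the reacting one: its carbonyl carbon C7 bears a methyl group and a double bond to O9. The other acetyl group stands on C8 outside the new ring. O9 and C6 are the two ends joined by the new bond. In the product, C6 is a ring methylene between N4 and O9, and the ring holds five atoms: N4, C6, O9, C7 and C8. N4-C6 drops to a single bond, C7-O9 drops to a single bond, and C8-C7 rises to a double bond. No bond is drawn as broken. The product carries no formal charge at N4 or C8. The geometries are those optimised in the gas phase, and a solvent model enters by single-point energies on them; the zero of every barrier is the reactant at its lowest located minimum; one level serves throughout, B3LYP-D3(BJ)/def2-SVP, and the energies are electronic. This step's barrier stands at 4.3 kcal/mol in a conductor-like polarizable continuum model of acetonitrile and at 4.0 kcal/mol in the SMD (solvation model based on density) continuum model of acetonitrile, and the shift is -0.3 kcal/mol. Taking the 43 counted steps of the class together, the shift of the barrier has -0.5 kcal/mol as its median and -0.7 kcal/mol to -0.4 kcal/mol as the span of eight in ten; this step is one of the counted; it lies above that span. For a further step that belongs to this class, the barrier in the conductor-like model of acetonitrile less 0.5 kcal/mol serves as the estimate of the one in the SMD model of acetonitrile, the margin being 0.2 kcal/mol (so far does the span reach from its median); no error of a continuum model is in that margin, only the spread of the shift. Carried out on this step, the rule gives 4.3 kcal/mol less 0.5 kcal/mol, that is 3.8 kcal/mol, and the calculation in the SMD model of acetonitrile has 4.0 kcal/mol; the gap, 0.2 kcal/mol, lies inside the margin; with nothing taken off the gap would be 0.3 kcal/mol; a step past the span's end nearer the median may still be inside the margin, which goes by the longer side.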